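Read as drawn, the reacting atoms carry few groups. In `C[C:8](=[O:7])[CH:10]=[C:6]=[O:1]` the acyl carbon C8 bears a methyl group and a double bond to O7. C10, which bears one hydrogen, joins C8 to the ketene carbon C6, and C6 carries O1. In `c1coc([C:9]#[CH:5])c1` the alkyne carbon C9 bears the furan ring, and its partner C5 bears a hydrogen. The chain O7, C8, C10, C6 has two open ends and the alkyne has two ends as well, which allows two pairings.

One pairing is `C[C:8](=[O:7])[CH:10]=[C:6]=[O:1].c1coc([C:9]#[CH:5])c1>>C[c:8]1[o:7][c:9](-c2ccco2)[cH:5][c:6](=[O:1])[cH:10]1`. This is the substituted carbon at acyl oxygen path: O7-C9 forms and C6-C5 forms. The other pairing is `C[C:8](=[O:7])[CH:10]=[C:6]=[O:1].c1coc([C:9]#[CH:5])c1>>C[c:8]1[o:7][cH:5][c:9](-c2ccco2)[c:6](=[O:1])[cH:10]1`. This is the substituted carbon at ketene carbon path: O7-C5 forms and C6-C9 forms. Both products as drawn are six-membered rings with one ring oxygen and one carbonyl oxygen outside the ring. In `C[c:8]1[cH:10][c:6](=[O:1])[cH:5][c:9](-c2ccco2)[o:7]1` the furan ring stands on the ring carbon next to the ring oxygen, and in `C[c:8]1[cH:10][c:6](=[O:1])[c:9](-c2ccco2)[cH:5][o:7]1` it stands on the ring carbon next to the carbonyl carbon. The methyl group stays on C8 in both.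

The forecaster pictured a ring closure in which the four-atom unit meets the alkyne as a two-atom partner. The forecaster reasoned that C6 would be the electrophilic site and O7 the nucleophilic end of that unit. The forecaster reasoned that the terminal carbon C5 should attack C6 and that a developing positive charge should sit on C9. The furyl group on C9 should stabilise that charge, and the bond from O7 to the same carbon should be well matched in polarity. The other pairing would put C9 on C6 and the charge on C5, where the furyl group could not help. The forecaster expected that the substituted carbon at acyl oxygen path would have the lower barrier, and it judged that a clear gap would separate the two.

What follows is electronic energy at ωB97M-V/def2-TZVP on geometries from B3LYP-D3(BJ)/def2-SVP in the gas phase wherever nothing else is named, with each barrier counted from the separated molecules. On the ordering of the two barriers, the blind forecast that the substituted carbon at acyl oxygen path would have the lower barrier holds: the barrier in electronic energy above the separated molecules at ωB97M-V/def2-TZVP//B3LYP-D3(BJ)/def2-SVP in the gas phase on the substituted carbon at ketene carbon path, 24.0 kcal/mol, is higher than that on the substituted carbon at acyl oxygen path, 17.3 kcal/mol. The blind forecast of 6.0 kcal/mol for the gap by which the substituted carbon at acyl oxygen path would lie below the other, both barriers taken in electronic energy above the separated molecules at ωB97M-V/def2-TZVP//B3LYP-D3(BJ)/def2-SVP in the gas phase, came out 0.7 kcal/mol too small, which counts as a hit.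

The two saddle points can now be read one after the other, starting from the lengths of the bonds that close the ring. Bond orders are Wiberg bond orders in the IAO basis, at B3LYP-D3(BJ)/def2-SVP. On the acyl oxygen pairing, the calculation has the ring-closing bonds at 2.79 Å for O7-C9 and 1.94 Å for C6-C5 at the transition state of the substituted carbon at acyl oxygen path. C6-C5 is further along than O7-C9 at the transition state of the substituted carbon at acyl oxygen path. On average the two forming bonds stand at 19% of their change in bond order at the transition state of the substituted carbon at acyl oxygen path, and the same structure carries a synchronicity of 0.04 at the transition state of the substituted carbon at acyl oxygen path.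

On the ketene carbon pairing, the optimised structure has the ring-closing bonds at 2.05 Å for O7-C5 and 2.17 Å for C6-C9 at the transition state of the substituted carbon at ketene carbon path. On average the two forming bonds stand at 26% of their change in bond order, and this structure carries a synchronicity of 0.96 at the transition state of the substituted carbon at ketene carbon path.

The substituted carbon at acyl oxygen path is favoured over the substituted carbon at ketene carbon path, of the paths computed: the barrier in electronic energy above the separated molecules at ωB97M-V/def2-TZVP//B3LYP-D3(BJ)/def2-SVP in the gas phase of the substituted carbon at acyl oxygen path lies 6.7 kcal/mol below that of the substituted carbon at ketene carbon path.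

What sets the two transition states apart? One question is the extent of bond change, and here the mean share of their change in bond order that the two forming bonds have made at the transition state of the substituted carbon at acyl oxygen path, 19%, is smaller than that at the transition state of the substituted carbon at ketene carbon path, 26%. Another is the balance between the two ring-closing bonds, where the synchronicity at the transition state of the substituted carbon at acyl oxygen path, 0.04, is smaller than that at the transition state of the substituted carbon at ketene carbon path, 0.96. As for the position along the path, the transition state is early in both paths. Turning from the saddle points to the products, the reaction energy in electronic energy between the separate, relaxed molecules of the two sides at ωB97M-V/def2-TZVP//B3LYP-D3(BJ)/def2-SVP in the gas phase on the substituted carbon at ketene carbon path, -59.4 kcal/mol, and that on the substituted carbon at acyl oxygen path, -59.3 kcal/mol, are about the same. For the same two saddle points, the barrier in electronic energy above the separated molecules at B3LYP-D3(BJ)/def2-SVP in the gas phase on the substituted carbon at acyl oxygen path, 8.7 kcal/mol, is lower than that on the substituted carbon at ketene carbon path, 16.3 kcal/mol.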